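`Fc1ccc([C:4]#[N+:8][CH2-:5])cc1.FC(F)(F)OC[C:6]#[CH:2]>>Fc1ccc([C:4]2=[N:8][CH2:5][C:6](COC(F)(F)F)=[CH:2]2)cc1`

`Fc1ccc([C:4]#[N+:8][CH2-:5])cc1.FC(F)C[C:6]#[CH:2]>>Fc1ccc([C:4]2=[N:8][CH2:5][C:6](CC(F)F)=[CH:2]2)cc1`

Read from left to right, both reactions drawn here are of one class: each is a 1,3-dipolar cycloaddition of a nitrile ylide to an alkyne.

Same in the trifluoromethoxy member and the difluoromethyl member: the nitrile ylide. Its chain starts at the para-fluorophenyl ring and runs through C4 and N8 to the methylene carbon C5. As drawn, C4 has a triple bond to N8, N8 carries the formal positive charge and C5 the formal negative charge. The partner in each member is a terminal alkyne: C2 is the end carbon with its hydrogen, and C6 is the inner carbon. Two bonds form, alike in both members: C4-C2 joins the aryl-bearing carbon of the ylide to the end carbon of the alkyne, and C5-C6 joins the ylide's methylene to the inner alkyne carbon. As drawn, no bond breaks. C2-C6 is triple in the alkyne and double in the product; C4-N8 is triple in the ylide and double in the product.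

The changed group stands on the alkyne side. C6 carries a methylene, and that methylene carries the group: trifluoromethoxy, bound through its oxygen, in the trifluoromethoxy member; difluoromethyl, bound through its carbon, in the difluoromethyl member. The group is on no reacting atom but on a neighbour of one: that methylene stands between it and C6.

Each product is a five-membered ring holding one nitrogen and two double bonds. The para-fluorophenyl group stays on C4, the side chain stays on C6, and C5 is a ring methylene between N8 and C6.

A gap is called only where it is larger than 1.0 kcal/mol; the geometries come from B3LYP-D3(BJ)/def2-SVP for both levels; both members' barriers are counted from the separated molecules; the barriers are told in electronic energy, in the gas phase.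

At B3LYP-D3(BJ)/def2-SVP one finds a barrier of 2.6 kcal/mol for the trifluoromethoxy member and of 5.5 kcal/mol for the difluoromethyl member; between the two lies a gap of 2.9 kcal/mol, the trifluoromethoxy member being the lower.

At B3LYP-D3(BJ)/def2-TZVP the calculation gives 4.0 kcal/mol for the trifluoromethoxy member and 7.0 kcal/mol for the difluoromethyl member: the two lie 3.0 kcal/mol apart, and the trifluoromethoxy member has the lower barrier.

Going from B3LYP-D3(BJ)/def2-SVP to B3LYP-D3(BJ)/def2-TZVP, the barrier of the trifluoromethoxy member moves by +1.4 kcal/mol, that of the difluoromethyl member by +1.5 kcal/mol; the difluoromethyl member's barrier less the trifluoromethoxy member's makes a gap of +2.9 kcal/mol before the change and of +3.0 kcal/mol after, a move of 0.1 kcal/mol.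

Across 136 counted pairs of 153 reactions in this class, a barrier's move has a median size of 1.6 kcal/mol, a gap's move one of 0.3 kcal/mol, and eight of ten gaps move by no more than 0.6 kcal/mol; among the 99 pairs with a called gap at B3LYP-D3(BJ)/def2-SVP the order is the same at B3LYP-D3(BJ)/def2-TZVP for 87, the other way round for none and too close to call for 12; this pair is one of those counted.

For a further pair of this class, the gap at B3LYP-D3(BJ)/def2-TZVP is estimated as the gap at B3LYP-D3(BJ)/def2-SVP, plus or minus 0.6 kcal/mol in eight cases of ten; against a gap's 0.3 kcal/mol, a barrier's own median move is 1.6 kcal/mol: twice as much or more; what is counted is how the change of level carries through a pair, not the error of either level.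

Here the gap moves by 0.1 kcal/mol and so lies within the 0.6 kcal/mol that eight of ten keep; the trifluoromethoxy member has the lower barrier at B3LYP-D3(BJ)/def2-SVP and at B3LYP-D3(BJ)/def2-TZVP alike: the order holds.

How often such an estimate holds was counted on some computed cases of the class; for further cases it may hold less often.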